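Notes to self on this step, drawn out first: `[CH:6]#[N+:7][S-:1].C/[CH:2]=[N:5]/c1ccccc1>>C[C@@H:2]1[CH:6]=[N:7][S:1][N:5]1c1ccccc1`.

Two bonds have to form, C6-C2 and S1-N5. No bond breaks outright as drawn: C6-N7 goes from triple to double, and C2-N5 drops to a single bond. Reading the substituents off the drawing, a methyl group sits on C2, a phenyl ring sits on N5, and C6 carries a hydrogen. The product is a five-membered ring holding two nitrogens, one sulfur and two carbons. Partner A is `[CH:6]#[N+:7][S-:1]`, which bears S1, C6 and N7, and partner B is `C/[CH:2]=[N:5]/c1ccccc1`, which bears C2 and N5. As drawn, from left to right, this step is a 1,3-dipolar cycloaddition of a nitrile sulfide to an imine. This way round is computed here as a rival to the other one; whether partners of these two kinds take it in an experiment is not said here.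

Questions to settle from here: does the path pass through an intermediate? Do the two new bonds grow at one pace, or does one of them run on ahead? Which partner hands electrons to the other, and what does it cost to bend each one into shape?

Start with the path itself. The path runs in one stage, and the saddle point on it has a single imaginary frequency of 452i cm-1. The geometry there shows lengths of 2.05 Å for C6-C2 and 2.76 Å for S1-N5 at the transition state. The finished ring has a C6-C2 distance of 1.53 Å at the product end of the path and an S1-N5 distance of 1.77 Å.

A note before going on: by bond order is meant the Wiberg bond order in the IAO basis, by charge the IAO charge, at B3LYP-D3(BJ)/def2-SVP. How far has each new bond come? The bond order of S1-N5 at the transition state, 0.22, is smaller than that of C6-C2, 0.39. In terms of progress, C6-C2 stands at 41% of its change in bond order at the transition state, and S1-N5 stands at 24% of its change in bond order. Along the path S1-N5 lags behind C6-C2, and this is an early transition state. Looking at the motion itself, of the stretching of the two forming bonds in the imaginary mode, C6-C2 makes up 95%.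

Which way do electrons flow? Partner A has given up 0.06 e of charge at the transition state, and partner B has taken up 0.06 e of charge at the transition state. Watching the sulfur end of partner A, I see a charge of -0.12 e on S1 at the reactant end of the path and then a charge of 0.13 e on S1 at the transition state.

Now for the height of the step. Unless something else is named, an energy here is a free energy (low modes after Grimme, 1 M) at ωB97M-V/def2-TZVP on geometries from B3LYP-D3(BJ)/def2-SVP in the gas phase, and a barrier is counted from the complex of the two partners. The calculation gives a barrier in free energy (low modes after Grimme, 1 M) above the complex of the two partners at ωB97M-V/def2-TZVP//B3LYP-D3(BJ)/def2-SVP in the gas phase that comes to 26.8 kcal/mol.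

What does the bending cost? The electronic distortion energy of partner A at B3LYP-D3(BJ)/def2-SVP in the gas phase, 16.7 kcal/mol, is larger than that of partner B, 8.5 kcal/mol. The 16.7 kcal/mol of electronic energy to distort partner A, the 8.5 kcal/mol of electronic energy to distort partner B and the electronic interaction energy of -15.6 kcal/mol between them add up to the barrier of 9.6 kcal/mol in electronic energy above the separated molecules at B3LYP-D3(BJ)/def2-SVP in the gas phase.

Where does the step end? The path closes with a reaction energy of -21.2 kcal/mol in free energy (low modes after Grimme, 1 M) between the minima at the two ends of the path at ωB97M-V/def2-TZVP//B3LYP-D3(BJ)/def2-SVP in the gas phase.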